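`C[N-:1][N+:6]#[C:7]C(F)(F)F.CO[C@@H](C)[CH:3]=[O:2]`

Which bonds among C7, O2, N1 and C3 have to be made, and which broken, in `C[N-:1][N+:6]#[C:7]C(F)(F)F.CO[C@@H](C)[CH:3]=[O:2]>>CO[C@@H](C)[C@H:3]1[N:1](C)[N:6]=[C:7](C(F)(F)F)[O:2]1`? As drawn, from left to right, this step is a 1,3-dipolar cycloaddition of a nitrile imine to a carbonyl group. Two molecules stand on the left. One is the nitrile imine: N1 carries a methyl group and the formal negative charge, N6 carries the formal positive charge, and a triple bond joins N6 to C7, which bears a trifluoromethyl group. The other is an aldehyde with a double bond between C3 and O2; C3 carries a hydrogen and a methoxyethyl group, whose carbon joined to C3 is a stereocentre. One molecule stands on the right. Two bonds form: C7-O2 joins the end carbon of the nitrile imine to the carbonyl oxygen, and N1-C3 joins its negatively charged nitrogen to the carbonyl carbon. These connections close a five-membered ring of O2, C3, N1, N6 and C7. As drawn, no pair of atoms bonded on the left is parted on the right. C7-N6 drops to a double bond, and O2-C3 drops to a single bond. The formal charges are gone from the drawing of the product. C3 now bears four different groups, and the product is drawn with one configuration at this new stereocentre. Throughout this class two molecules become one; everything here is at B3LYP-D3(BJ)/def2-SVP in the gas phase, the geometries and harmonic frequencies too; each reaction energy is the difference between the separate, relaxed molecules of the two sides: what the product side has, less what the reactant side has. This step's reaction energy is -56.4 kcal/mol in electronic energy and -51.5 kcal/mol with zero-point energy: a correction of +4.9 kcal/mol. Every vibration keeps some energy even at absolute zero, its zero-point energy; one molecule made from two has more vibrations than the two had together. Across all classes, over 22,029 computed steps in which two molecules become one (none larger than 28 non-hydrogen atoms), around a median of +4.5 kcal/mol, four in five of the corrections lie from +3.4 kcal/mol to +5.6 kcal/mol; for a similar step of a class not counted here: add 4.5 kcal/mol to its electronic reaction energy; margin 1.1 kcal/mol. That margin comes from the classes counted, most of them cycloadditions, and holds less often outside them. Counting this class alone, 67 steps give a median correction of +5.2 kcal/mol, four in five between +4.2 kcal/mol and +6.3 kcal/mol; this step lies inside that range. On a further step of the class the estimate of the reaction energy with zero-point energy is its electronic reaction energy plus 5.2 kcal/mol, give or take 1.1 kcal/mol (how far that range reaches from its median); a margin here is on the correction alone, not on the reaction energy's own accuracy. On this step, by the count of molecules alone, -56.4 kcal/mol plus 4.5 kcal/mol gives -51.9 kcal/mol, 0.4 kcal/mol from the computed -51.5 kcal/mol: inside the count's margin of 1.1 kcal/mol. The class's rule, worked likewise: -56.4 kcal/mol plus 5.2 kcal/mol gives -51.2 kcal/mol, 0.3 kcal/mol from the computed -51.5 kcal/mol, inside the class's margin of 1.1 kcal/mol; on this step the class's rule is the closer of the two.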